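`CC(=O)/[CH:3]=[N+:2](/C)[O-:7].C/[CH:5]=[CH:8]\CC#N`

Two bonds have to be made, C3-C8 and O7-C5, in this reaction: `CC(=O)/[CH:3]=[N+:2](/C)[O-:7].C/[CH:5]=[CH:8]\CC#N>>CC(=O)[C@H:3]1[N:2](C)[O:7][C@@H:5](C)[C@H:8]1CC#N`. C3-N2 drops to a single bond, and C8-C5 drops to a single bond. As drawn, from left to right, this step is a 1,3-dipolar cycloaddition of a nitrone to an alkene.

Check the drawing atom by atom. On the left, C3 carries an acetyl group and one hydrogen and is double-bonded to N2. N2 carries a methyl group and O7, with a formal positive charge on N2 and a formal negative charge on O7. In the alkene, C5 carries a methyl group, C8 carries a cyanomethyl group, and the two are joined by a double bond. On the right, C3, N2, O7, C5 and C8 make a ring of five atoms, N2 and O7 are still bonded to each other, and neither formal charge remains. The acetyl group stays on C3, and the methyl group stays on N2. The transition state of the calculation is exo, with the methyl group on the alkene as reference group, and s-trans at the carbonyl group on C3.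

A drawing gives connections and nothing more: it carries no distance and no energy. Energies are given in electronic energy at B3LYP-D3(BJ)/def2-SVP in the gas phase and a barrier is counted from the complex of the two partners, unless something else is named. Throughout, the bond orders are of Wiberg's kind, in the IAO basis.

How far does C3 stand from C8 on the path, and O7 from C5? In the calculation, once 3% of the stretch of the path in which the bonds change lies behind, the electronic energy at B3LYP-D3(BJ)/def2-SVP in the gas phase has come to 6.0 kcal/mol above the complex of the two partners; C3-C8 measures 2.77 Å (bond order 0.05), O7-C5 measures 2.51 Å (0.07).

With C3-C8 and O7-C5 as the measure, where does the transition state lie? The transition state comes at 51% of the stretch of the path in which the bonds change. And how high does the path stand when C3, N2, O7, C5 and C8 make up the reacting ring? The calculation puts this step at a 15.4 kcal/mol barrier above the complex of the two partners, in electronic energy at B3LYP-D3(BJ)/def2-SVP in the gas phase. Beside it, the transition state joining C3 to C8 and O7 to C5 carries an 18.2 kcal/mol barrier above the complex of the two partners, in electronic energy at ωB97M-V/def2-TZVP//B3LYP-D3(BJ)/def2-SVP in the gas phase.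

Judged by the bond orders of C3-C8 and O7-C5, is that transition state early or late? At the transition state the two forming bonds stand, on average, at 39% of their change in bond order; under 40% counts as early and over 60% as late, so it is early; the per cent of the stretch measures something else, the place on the way. Is either of C3-C8 and O7-C5 further along there? O7-C5 and C3-C8 are about equally far along at the transition state. And along the path, do C3-C8 and O7-C5 change together, or one after the other? Along the path O7-C5 and C3-C8 change together. At what place does C3-C8 stand half changed, and O7-C5? C3-C8 is half changed at 59% of the stretch of the path in which the bonds change, and O7-C5 is half changed at 58% of that stretch. Along the path the bonds change in one stage.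

How long are C3-C8 and O7-C5 on the far side of the barrier, and what bond orders do they carry there? On the computed path, once 96% of the stretch of the path in which the bonds change lies behind, the electronic energy at B3LYP-D3(BJ)/def2-SVP in the gas phase has come to 10.2 kcal/mol below the complex of the two partners; C3-C8 measures 1.71 Å (bond order 0.87), O7-C5 measures 1.57 Å (0.85). In the calculation, the path goes on beyond the point at 96% of that stretch: the energy there is still 10.4 kcal/mol above the minimum at the product end of the path. The step has a reaction energy of -20.6 kcal/mol between the minima at the two ends of the path, in electronic energy at B3LYP-D3(BJ)/def2-SVP in the gas phase.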